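Which groups sit on or next to the reacting atoms of `C[C:2]([CH3:1])=[CH:4]/[C:5](C)=[N:6]/c1cc(F)cc(F)c1>>C[C:2](=[CH2:1])/[CH:4]=[C:5](/C)[NH:6]c1cc(F)cc(F)c1`? C2 carries two methyl groups, and one of them, C1, holds the migrating hydrogen H1. C4 bears a single hydrogen and links C2 to C5. C5 carries a third methyl group and a double bond to N6. N6 bears a phenyl ring with a fluorine atom at each of the two positions meta to nitrogen, and it holds no hydrogen in the reactant.

The step drawn here, read from left to right, is a [1,5] sigmatropic shift of hydrogen from a methyl group, cis to the imine carbon and facing the lone pair of nitrogen, to the nitrogen of a 1-azadiene, giving a dienamine.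

Which bonds to hydrogen change? H1-C1 breaks and H1-N6 forms, so H1 passes from carbon to nitrogen across the chain of atoms C1, C2, C4, C5 and N6.

What happens to the bonds of that chain? C1-C2 rises to a double bond, C2-C4 drops to a single bond, C4-C5 rises to a double bond, and C5-N6 drops to a single bond.

What is new in the product, `[CH2:1]=[C:2](C)/[CH:4]=[C:5](/C)[NH:6]c1cc(F)cc(F)c1`? C1 has become a methylene end bearing two hydrogens, and N6 bears the former H1 and the fluorinated phenyl ring. The drawing places C2 and N6 on the same side of the new double bond at C4-C5.

Gas phase, electronic energies, barriers from the reactant at its lowest located minimum; the geometries come from B3LYP-D3(BJ)/def2-SVP. This step's barrier is 28.5 kcal/mol at M06-2X/def2-TZVP and 29.3 kcal/mol at ωB97M-V/def2-TZVP: it moves by +0.8 kcal/mol. The median move among 193 steps of its class computed alike is +0.5 kcal/mol; eight of ten of those steps lie between +0.2 kcal/mol and +0.8 kcal/mol: this step lies at the upper edge of that span. An estimate for a next step of the class computed alike: its barrier at M06-2X/def2-TZVP and the class's median on top, 0.3 kcal/mol either way, for the barrier at ωB97M-V/def2-TZVP; eight of ten or more of the counted steps bear that out. With nothing added this step's barriers at M06-2X/def2-TZVP and at ωB97M-V/def2-TZVP lie 0.8 kcal/mol apart; the sum with the median is 29.0 kcal/mol, 0.3 kcal/mol the distance left: within the allowance. This step is one of the 193 steps counted.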